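The acetyl member is drawn as `CC(=O)[N-:4]/[N+:1](C)=[N:3]/C.C[Se][CH:5]=[CH2:8]>>C[Se][C@H:5]1[N:3](C)[N:1](C)[N:4](C(C)=O)[CH2:8]1` and the trifluoroacetyl member as `C/[N:3]=[N+:1](\C)[N-:4]C(=O)C(F)(F)F.C[Se][CH:5]=[CH2:8]>>C[Se][C@H:5]1[N:3](C)[N:1](C)[N:4](C(=O)C(F)(F)F)[CH2:8]1`.

As drawn, from left to right, either reaction is a 1,3-dipolar cycloaddition of an azimine to an alkene.

Both members share the alkene and the three-nitrogen chain of the azimine. The alkene carries a methylseleno group on C5, and its other carbon, C8, is a methylene end. In the azimine, the central atom N1 bears a methyl group and a formal positive charge and is double-bonded to N3, which bears a second methyl group; N1 is single-bonded to N4, which bears a formal negative charge. In both members two bonds form, N3-C5 and N4-C8, and no bond is drawn as breaking. N3-N1 drops to a single bond, and C5-C8 drops to a single bond. The one group that is changed sits on N4, an atom that gains a bond: the acetyl member has an acetyl group there, the trifluoroacetyl member a trifluoroacetyl group. The carbonyl carbon of this group is bonded directly to N4, and the two groups differ at the carbon beyond it, which bears three hydrogens in the acetyl member and three fluorines in the trifluoroacetyl member. Each product is a saturated five-membered ring of N3, N1, N4, C8 and C5 with no formal charges, with methyl groups on N3 and N1, the methylseleno group on C5, and the acetyl or trifluoroacetyl group on N4.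

The geometries come from B3LYP-D3(BJ)/def2-SVP for both kinds of energy, the harmonic frequencies from the same level; the level and the medium stay the same throughout: B3LYP-D3(BJ)/def2-SVP, in the gas phase; no lower barrier is named where the two lie within 1.0 kcal/mol; either member's barrier starts from the separated molecules; a free energy here means 298.15 K and an ideal gas at 1 atm for every molecule; the free energy, unlike the electronic energy, counts that two separate molecules give up free motion to reach one saddle point. The members are compared by their endo transition states, and the exo ones are left out.

The acetyl member comes to a barrier of 6.5 kcal/mol in electronic energy, the trifluoroacetyl member to one of 4.6 kcal/mol; the trifluoroacetyl member's is the lower by 1.9 kcal/mol.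

In free energy the barrier is 21.7 kcal/mol for the acetyl member and 20.7 kcal/mol for the trifluoroacetyl member: 1.0 kcal/mol apart, and so too close to call.

Going from electronic energy to free energy, the barrier of the acetyl member moves by +15.2 kcal/mol, that of the trifluoroacetyl member by +16.1 kcal/mol; the trifluoroacetyl member's barrier less the acetyl member's makes a gap of -1.9 kcal/mol before the change and of -1.0 kcal/mol after, a move of 0.9 kcal/mol.

Over 189 counted pairs, made of 162 reactions of this class, a barrier's move has a median size of 15.6 kcal/mol, a gap's move one of 0.5 kcal/mol, and eight of ten gaps move by no more than 1.0 kcal/mol; of the 117 pairs whose gap is called in electronic energy, the order is kept in free energy by 98, turned round by none and too close to call for 19; this pair is one of those counted.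

Where a further pair of the class comes in, the gap in free energy is usually found within 1.0 kcal/mol of the gap in electronic energy; a barrier by itself moves by 15.6 kcal/mol in the median, at least twice as far as a gap (0.5 kcal/mol); how true the harmonic treatment is lies outside these numbers.

For this pair the gap's move is 0.9 kcal/mol: within the 1.0 kcal/mol of eight in ten; the trifluoroacetyl member has the lower barrier in electronic energy; in free energy the two are too close to call.

How often such an estimate holds was counted on some computed cases of the class; for further cases it may hold less often.

Outside that comparison, on the same geometries, the more reliable ωB97M-V/def2-TZVP gives electronic barriers of 14.2 kcal/mol for the acetyl member and 13.8 kcal/mol for the trifluoroacetyl member. By those values the two barriers are too close to rank.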